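What can be read off the drawings before any energy is asked for? The alkene `[CH2:4]=[C:6](C)Cl` has a double bond between C4 and C6. C4 is a plain methylene end, while C6 bears a methyl group and a chlorine atom. The partner `C[C:7](=[O:3])[O:9][OH:2]` carries a methyl group on its carbonyl carbon C7, and C7 is bonded to the carbonyl oxygen O3 and to O9. O9 is tied to O2, and O2 bears H2. In the products O2 sits in a three-membered ring with two carbon atoms, `C[C@:6]1(Cl)[CH2:4][O:2]1`, and the former H2 sits on O3 of `C[C:7](=[O:9])[OH:3]`. The bonds C4-O2 and C6-O2 form, H2-O3 forms, and O2-H2 and O2-O9 break.

How high would one put the climb from the drawings alone? The forecaster reasoned that the methyl group should feed electron density into the double bond and ease the attack of the oxygen. It thought that the chlorine would pull density away and cancel that help. The barrier was therefore expected to lie somewhat above that of a simple terminal alkene. For the reaction energy, the forecaster argued that a weak peroxide bond and a pi bond would be traded for two strong sigma bonds. It expected the small ring to take back only a part of that gain.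

A convention has to be fixed before a number means anything: the level is ωB97M-V/def2-TZVP//B3LYP-D3(BJ)/def2-SVP in the gas phase and the energies are given in electronic energy, unless something else is named; a barrier is counted from the separated molecules. For this saddle point the calculation gives a barrier of 26.9 kcal/mol in electronic energy above the separated molecules at ωB97M-V/def2-TZVP//B3LYP-D3(BJ)/def2-SVP in the gas phase. On the height of the climb, the blind forecast of 18.0 kcal/mol for the barrier in electronic energy above the separated molecules at ωB97M-V/def2-TZVP//B3LYP-D3(BJ)/def2-SVP in the gas phase lies 8.9 kcal/mol under the calculated value. The blind forecast of -50.0 kcal/mol for the reaction energy in electronic energy between the separate, relaxed molecules of the two sides at ωB97M-V/def2-TZVP//B3LYP-D3(BJ)/def2-SVP in the gas phase is exactly the calculated value and counts as a hit.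

From where else can the count begin? The two partners form a complex, and from that zero the same saddle point stands at a barrier of 31.8 kcal/mol in electronic energy above the complex of the two partners at ωB97M-V/def2-TZVP//B3LYP-D3(BJ)/def2-SVP in the gas phase. At the geometry's own level, counted from the complex of the two partners the barrier in electronic energy at B3LYP-D3(BJ)/def2-SVP in the gas phase is 8.0 kcal/mol higher than counted from the separated molecules. The depth of the complex is no sharp number here: in a double-zeta basis close partners borrow each other's basis functions, and that lowers both the complex and the transition state by a few kcal/mol against the separated molecules.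

What do other levels make of the same geometries? Side by side, with the saddle point and the minima on both sides kept as optimised at B3LYP-D3(BJ)/def2-SVP, the barrier in electronic energy above the separated molecules in the gas phase comes to 14.4 kcal/mol at B3LYP-D3(BJ)/def2-SVP, 13.7 kcal/mol at B3LYP-D3(BJ)/6-31G(d), 15.8 kcal/mol at B3LYP-D3(BJ)/def2-TZVP, 17.9 kcal/mol at PBE0-D3(BJ)/def2-SVP and 26.9 kcal/mol at ωB97M-V/def2-TZVP. Against the geometry's own level the shifts can be taken one at a time: in electronic energy in the gas phase, the change from B3LYP-D3(BJ)/def2-SVP to B3LYP-D3(BJ)/6-31G(d)//B3LYP-D3(BJ)/def2-SVP moves the barrier, counted from the separated molecules, by 0.7 kcal/mol, which counts as about the same. In electronic energy in the gas phase, the change from B3LYP-D3(BJ)/def2-SVP to B3LYP-D3(BJ)/def2-TZVP//B3LYP-D3(BJ)/def2-SVP raises the barrier, counted from the separated molecules, by 1.4 kcal/mol. In electronic energy in the gas phase, the change from B3LYP-D3(BJ)/def2-SVP to PBE0-D3(BJ)/def2-SVP//B3LYP-D3(BJ)/def2-SVP raises the barrier, counted from the separated molecules, by 3.5 kcal/mol.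

What remains is the medium. For acetonitrile, going from the gas phase to a conductor-like polarizable continuum model of acetonitrile at B3LYP-D3(BJ)/def2-SVP, in electronic energy, lowers the barrier, counted from the separated molecules, by 2.2 kcal/mol. With the other model of the same solvent, going from the gas phase to the SMD (solvation model based on density) continuum model of acetonitrile at B3LYP-D3(BJ)/def2-SVP, in electronic energy, lowers the barrier, counted from the separated molecules, by 1.2 kcal/mol. Turning to toluene, going from the gas phase to a conductor-like polarizable continuum model of toluene at B3LYP-D3(BJ)/def2-SVP, in electronic energy, lowers the barrier, counted from the separated molecules, by 1.1 kcal/mol. Going from the gas phase to the SMD (solvation model based on density) continuum model of toluene at B3LYP-D3(BJ)/def2-SVP, in electronic energy, moves the barrier, counted from the separated molecules, by 0.4 kcal/mol, which counts as about the same.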